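`C[Se@:3](=[O:6])[CH2:9]/[CH:2]=[CH:8]/C(=O)C(F)(F)F`

How far does the barrier of this step differ from one level of theory to another?

Let us begin with the structures, and then come to your question. The selenium atom Se3 carries a methyl group, the oxygen O6 by a double bond, and the methylene carbon C9. C9 is joined to C2, C2 is double-bonded to C8, and C8 carries a carbonyl group that ends in a trifluoromethyl group. Here is the step as drawn: `C[Se@:3](=[O:6])[CH2:9]/[CH:2]=[CH:8]/C(=O)C(F)(F)F>>C[Se:3][O:6][C@H:8](C(=O)C(F)(F)F)[CH:2]=[CH2:9]`.

Now compare the two sides. On the right O6 stands on C8, so the new bond C8-O6 forms, and C9-Se3 breaks. C2-C9 rises to a double bond. C8-C2 drops to a single bond, and so does Se3-O6. The methyl group stays on Se3.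

The step drawn here, read from left to right, is a [2,3]-sigmatropic rearrangement of an allylic sulfoxide or selenoxide (the Mislow-Evans type).

At the saddle point the reacting atoms C8, C2, C9, Se3 and O6 form a ring of five atoms. The saddle point is s-trans: the non-reacting carbonyl group on C8 has its oxygen on the side of its bond to C8 away from the double bond C8-C2. This saddle point and the minima on both sides were optimised at B3LYP-D3(BJ)/def2-SVP, and every other level you will meet is a single point on those geometries.

So two questions lie open. How high is the barrier at the level of the geometries, and what does each other level give for the same saddle point? And what becomes of the reaction energy?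

Energies are given in electronic energy at B3LYP-D3(BJ)/def2-SVP in the gas phase and a barrier is counted from the minimum at the reactant end of the path, unless something else is named. For this step the calculation gives an 8.9 kcal/mol barrier in electronic energy above the minimum at the reactant end of the path at B3LYP-D3(BJ)/def2-SVP in the gas phase. The two ends of the path are separated by a -9.1 kcal/mol reaction energy in electronic energy between the minima at the two ends of the path at B3LYP-D3(BJ)/def2-SVP in the gas phase.

The first single point gives a 13.6 kcal/mol barrier in electronic energy above the minimum at the reactant end of the path at M06-2X/6-31G(d)//B3LYP-D3(BJ)/def2-SVP in the gas phase. For the two ends, we have a -15.4 kcal/mol reaction energy in electronic energy between the minima at the two ends of the path at M06-2X/6-31G(d)//B3LYP-D3(BJ)/def2-SVP in the gas phase. Set against the level of the geometries, going from B3LYP-D3(BJ)/def2-SVP to M06-2X/6-31G(d)//B3LYP-D3(BJ)/def2-SVP, in electronic energy in the gas phase, raises the barrier, counted from the minimum at the reactant end of the path, by 4.7 kcal/mol.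

What does the next level give? The saddle point stands at a 15.7 kcal/mol barrier in electronic energy above the minimum at the reactant end of the path at PBE0-D3(BJ)/def2-TZVP//B3LYP-D3(BJ)/def2-SVP in the gas phase. The two ends come out with a -2.1 kcal/mol reaction energy in electronic energy between the minima at the two ends of the path at PBE0-D3(BJ)/def2-TZVP//B3LYP-D3(BJ)/def2-SVP in the gas phase. Again against the level of the geometries, going from B3LYP-D3(BJ)/def2-SVP to PBE0-D3(BJ)/def2-TZVP//B3LYP-D3(BJ)/def2-SVP, in electronic energy in the gas phase, raises the barrier, counted from the minimum at the reactant end of the path, by 6.8 kcal/mol.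

One level remains. Here the step has a 17.3 kcal/mol barrier in electronic energy above the minimum at the reactant end of the path at ωB97M-V/def2-TZVP//B3LYP-D3(BJ)/def2-SVP in the gas phase. Its two ends are separated by a -8.4 kcal/mol reaction energy in electronic energy between the minima at the two ends of the path at ωB97M-V/def2-TZVP//B3LYP-D3(BJ)/def2-SVP in the gas phase. And for the shift, going from B3LYP-D3(BJ)/def2-SVP to ωB97M-V/def2-TZVP//B3LYP-D3(BJ)/def2-SVP, in electronic energy in the gas phase, raises the barrier, counted from the minimum at the reactant end of the path, by 8.4 kcal/mol.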